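I look at the reactant, `O=[CH:3][O:9][C:5]1(O)N[NH:4]1`. C5 sits in a three-membered ring with two nitrogen atoms, and one of them is N4, which carries a hydrogen. C5 also carries a hydroxyl group and the oxygen O9. On the other side of O9 stands the formyl carbon C3, with its own carbonyl oxygen and one hydrogen. I note that N4, C5, O9 and C3 stand in a row, three bonds in a chain.

Now the product, `O=[CH:3][NH:4]N[C:5](O)=[O:9]`. The small ring is gone. The formyl group stands on N4. The two nitrogen atoms remain bonded to each other, and the second one remains on C5. C5 keeps its hydroxyl group and has O9 as a carbonyl oxygen.

I list what must change. N4-C5 breaks. C3-O9 breaks. N4-C3 forms. C5-O9 rises to a double bond. Joining the two ends of my chain makes a ring of four reacting atoms at the transition state. I commit to that picture and go on.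

What would one expect here from the structures alone? The forecaster reasoned that the lone pair on N4 could reach the formyl carbon C3. It thought that this attack would set off everything else, so the new bond N4-C3 should be fairly developed at the transition state. It reasoned that the ring bond N4-C5 would be stretched but not gone, since its cleavage should wait on the carbonyl growing at C5. That carbonyl was thought to depend on the weakening of C3-O9. The forecaster concluded that N4-C3 would be the further along of the two bonds at N4. For the barrier, the forecaster argued that a tight four-centre arrangement with two single bonds breaking should cost a good deal, and it thought that opening the small ring would soften the cost.

Now the saddle point itself. How long are the three bonds there? The calculation gives 1.50 Å for N4-C5 and 1.86 Å for C3-O9 and 1.78 Å for N4-C3 at the transition state. On the new bond: the forecast of 1.75 Å for N4-C3 came out 0.03 Å too short, which counts as a hit. On the ring bond: the forecast of 1.85 Å for N4-C5 came out 0.35 Å too long.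

Lengths are one view. I also want each bond's share of its change. A word on definitions: bond orders are Wiberg bond orders in the IAO basis and charges are IAO charges, at B3LYP-D3(BJ)/def2-SVP on the data set's geometries. On the ester bond and the new bond: C3-O9 has made 61% of its change in bond order at the transition state, and N4-C3 has made 45% of its change in bond order. On the ring bond: N4-C5 has made 22% of its change in bond order. I put the two breaking bonds side by side: C3-O9 is further along than N4-C5 at the transition state. The same goes for the ester bond against the new bond: C3-O9 is further along than N4-C3 at the transition state. On the two bonds at N4: the blind forecast that N4-C3 would be further along than N4-C5 at the transition state has the numbers leaning in its favour: they put N4-C3 ahead, though not by enough on every measure for a firm call.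

What of the fourth bond, the one that becomes the carbonyl? The calculation gives a bond order of 1.19 for C5-O9 at the transition state. Where does the charge sit around the four-membered ring? I find -0.55 e on O9 and 0.60 e on C5.

Which side does the saddle point look like? I take the three shares as one: on average the three forming and breaking bonds stand at 43% of their change in bond order. The calculation's own label follows from that: the saddle point is central.

Only now the energies. The convention comes before any of them: what follows is electronic energy at B3LYP-D3/TZVP in the gas phase wherever nothing else is named, with each barrier counted from the reactant as the data set optimised it on its own. The RGD1 data set gives the energies, at B3LYP-D3/TZVP; ours, on the set's geometries, are the bond orders and charges, at B3LYP-D3(BJ)/def2-SVP; the set assigned the saddle point to this reaction with a trained classifier, and it reports no path followed from it at a DFT level. The data set lists this step in the opposite direction: the side told here as the reactant is the one that it lists as the product, and the barrier told here is counted from the data set's own energies of the saddle point and of that side.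

How high is the climb? The calculation gives a barrier in electronic energy at B3LYP-D3/TZVP in the gas phase (above the reactant as the data set optimised it on its own) that comes to 41.9 kcal/mol. On that number: the blind forecast of 40.0 kcal/mol for the barrier in electronic energy at B3LYP-D3/TZVP in the gas phase (above the reactant as the data set optimised it on its own) came out 1.9 kcal/mol too low, which counts as a hit.

How do the two sides compare? The calculation gives a reaction energy of -47.6 kcal/mol in electronic energy at B3LYP-D3/TZVP in the gas phase (between the molecules of the two sides, each as the data set optimised it on its own). For the way back the calculation gives a reverse barrier in electronic energy at B3LYP-D3/TZVP in the gas phase (above the product as the data set optimised it on its own) that comes to 89.5 kcal/mol.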